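`N#CC[N:8]=[N+:7]=[N-:2].N#C[C:6](C#N)=[CH2:5]`

The ring in which the bonds change has five atoms: N8, N7 and N2 from the azide, C5 and C6 from the alkene. The cyano groups and the cyanomethyl carbon stand outside this ring. The reaction as drawn is `N#CC[N:8]=[N+:7]=[N-:2].N#C[C:6](C#N)=[CH2:5]>>N#CC[N:8]1[N:7]=[N:2][C:6](C#N)(C#N)[CH2:5]1`. As drawn, from left to right, this step is a 1,3-dipolar cycloaddition of an azide to an alkene.

In the azide `N#CC[N:8]=[N+:7]=[N-:2]` the chain of three nitrogens runs N8, N7, N2: N8 carries the cyanomethyl group, N7 holds the formal positive charge and N2, the terminal atom, holds the formal negative charge. In the alkene `[CH2:5]=[C:6](C#N)C#N`, C5 is a methylene end with two hydrogens, and C6 carries two cyano groups and no hydrogen. Each end of the nitrogen chain meets one end of the double bond: N8 is joined to C5 and N2 to C6, so a ring closes. Two bonds form, N8-C5 and N2-C6. In the drawing N8-N7 drops to a single bond and C5-C6 drops to a single bond, while N7-N2 is drawn double on both sides. In the drawn ring of `N#CC[N:8]1[CH2:5][C:6](C#N)(C#N)[N:2]=[N:7]1` the formal charges are gone, N8 keeps its cyanomethyl group and both cyano groups stay on C6, which now stands between N2 and C5. Read around that ring, the atoms run N8, N7, N2, C6, C5 and back to N8.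

Heights and distances along the way come from the calculation. For these, the level is B3LYP-D3(BJ)/def2-SVP in the gas phase, the energies are given in electronic energy and a barrier is counted from the complex of the two partners, unless something else is named. The bond orders are of Wiberg's kind, in the IAO basis.

The pairs to watch are N8 with C5 and N2 with C6, the atoms of the two new bonds. The point at 23% of the stretch of the path in which the bonds change has an electronic energy at B3LYP-D3(BJ)/def2-SVP in the gas phase of 15.9 kcal/mol above the complex of the two partners, with 2.25 Å for N8-C5 (bond order 0.17), 2.64 Å for N2-C6 (0.07). Where does the transition state lie on this stretch? The transition state comes at 45% of the stretch of the path in which the bonds change. How high does it stand? The calculation gives a barrier of 21.0 kcal/mol at B3LYP-D3(BJ)/def2-SVP in the gas phase, in electronic energy, above the complex of the two partners. Beside it stands a barrier of 24.2 kcal/mol at ωB97M-V/def2-TZVP//B3LYP-D3(BJ)/def2-SVP in the gas phase, in electronic energy, above the complex of the two partners. How far have the forming bonds moved in bond order at that saddle point? At the transition state the two forming bonds stand, on average, at 36% of their change in bond order; under 40% counts as early and over 60% as late, so it is early; the per cent of the stretch measures something else, the place on the way. Along the path the bonds change in one stage.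

The atoms to look at again, past the saddle point, are N8, C5, N2 and C6. The point at 75% of the stretch of the path in which the bonds change has an electronic energy at B3LYP-D3(BJ)/def2-SVP in the gas phase of 7.9 kcal/mol above the complex of the two partners, with 1.56 Å for N8-C5 (bond order 0.87), 2.07 Å for N2-C6 (0.55). The path goes on beyond the point at 75% of that stretch: the energy there is still 15.6 kcal/mol above the minimum at the product end of the path. The step has a -7.7 kcal/mol reaction energy at B3LYP-D3(BJ)/def2-SVP in the gas phase, in electronic energy, between the minima at the two ends of the path.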